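`C[c:11]1[n:4][n:8][cH:9][n:3][n:7]1.CC(C)/[CH:1]=[CH:5]/C`

We need two new bonds, C11-C5 and C9-C1, so let us put the whole step on the board: `C[c:11]1[n:4][n:8][cH:9][n:3][n:7]1.CC(C)/[CH:1]=[CH:5]/C>>CC(C)[C@@H:1]1[C@@H:9]2[N:8]=[N:4][C@@:11](C)([N:7]=[N:3]2)[C@H:5]1C`. The molecule on the left is a ring of six atoms, four nitrogens and two carbons. C11 carries a methyl group and C9 carries a hydrogen, with N4 next to N8 on one side and N3 next to N7 on the other. In the alkene, C1 carries an isopropyl group and C5 carries a methyl group. C5-C1 drops to a single bond. C11-N7 and C11-N4 drop to single bonds, as do N3-C9 and N8-C9. N7-N3 rises to a double bond, and so does N4-N8. No bond is drawn as broken: the ring atoms stay joined to one another, and the change there lies in the bond orders. In the product, C11 and C9 are bridgeheads, linked through C5 and C1, through N4 and N8, and through N7 and N3.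

The step drawn here, read from left to right, is a Diels-Alder reaction of an azine with an alkene.

How high is the saddle point between these two ends? From where do we count it? And how far does the number move when the energy is taken differently on the same geometries?

We fix our terms now: unless something else is named, an energy here is an electronic energy at ωB97M-V/def2-TZVP on geometries from B3LYP-D3(BJ)/def2-SVP in the gas phase, and a barrier is counted from the separated molecules. For our saddle point the calculation gives a barrier of 14.4 kcal/mol in electronic energy above the separated molecules at ωB97M-V/def2-TZVP//B3LYP-D3(BJ)/def2-SVP in the gas phase.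

The minimum at the reactant end of the path is the complex of the two partners, a starting point of its own. From that minimum we get a barrier of 19.2 kcal/mol in electronic energy above the complex of the two partners at ωB97M-V/def2-TZVP//B3LYP-D3(BJ)/def2-SVP in the gas phase.

Now we look at the distance between the two zeros, taken on the method that supplied the geometries. Counted from the complex of the two partners the barrier in electronic energy at B3LYP-D3(BJ)/def2-SVP in the gas phase is 7.3 kcal/mol higher than counted from the separated molecules. Keep basis-set superposition in mind: with a double-zeta basis, partners that sit close use each other's basis functions, so the complex and the saddle point both come out a few kcal/mol too low relative to the separated molecules.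

We now hold the geometries still and change the way the energy is taken. Side by side, the barrier in electronic energy above the separated molecules in the gas phase, always with the saddle point and the minima on both sides as optimised at B3LYP-D3(BJ)/def2-SVP, comes to 10.1 kcal/mol at B3LYP-D3(BJ)/def2-SVP, 22.4 kcal/mol at B3LYP/6-31G(d), 13.8 kcal/mol at M06-2X/def2-TZVP, 16.9 kcal/mol at ωB97X-D/def2-TZVP and 14.4 kcal/mol at ωB97M-V/def2-TZVP.

We take the shifts one at a time. Set against B3LYP-D3(BJ)/def2-SVP, B3LYP/6-31G(d)//B3LYP-D3(BJ)/def2-SVP raises the barrier, counted from the separated molecules, by 12.3 kcal/mol, both in electronic energy in the gas phase. Next, set against B3LYP-D3(BJ)/def2-SVP, M06-2X/def2-TZVP//B3LYP-D3(BJ)/def2-SVP raises the barrier, counted from the separated molecules, by 3.7 kcal/mol, both in electronic energy in the gas phase. Then, set against B3LYP-D3(BJ)/def2-SVP, ωB97X-D/def2-TZVP//B3LYP-D3(BJ)/def2-SVP raises the barrier, counted from the separated molecules, by 6.8 kcal/mol, both in electronic energy in the gas phase.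

Where does the step lead? The path has a reaction energy in electronic energy between the minima at the two ends of the path at B3LYP-D3(BJ)/def2-SVP in the gas phase that comes to -14.5 kcal/mol. The step shows a reaction energy in electronic energy between the minima at the two ends of the path at ωB97M-V/def2-TZVP//B3LYP-D3(BJ)/def2-SVP in the gas phase that comes to -20.9 kcal/mol.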